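Which bonds have to be made and broken, and between which named atoms, in `CC(C)[C:9](C)=[CH2:8].FC(F)(F)[C:2](=[O:3])[O:10][OH:4]>>CC(C)[C@:9]1(C)[CH2:8][O:4]1.FC(F)(F)[C:2]([OH:3])=[O:10]`? The step drawn here, read from left to right, is an epoxidation of an alkene by a peracid (the Prilezhaev reaction).

What stands on the left? One molecule is an alkene of six carbons, whose double bond joins the methylene end C8 to C9. C9 carries a methyl group and an isopropyl group. The other molecule is trifluoroperacetic acid. Its trifluoromethyl group stands on the carbonyl carbon C2, O3 is the carbonyl oxygen, and the peroxide chain runs from C2 through O10 to O4, which holds H4.

What stands on the right? One molecule is an epoxide, the other trifluoroacetic acid.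

Which bonds are new? There are three. C8-O4 and C9-O4 form and close a three-membered ring of C8, C9 and O4, and H4-O3 forms on the peracid's carbonyl oxygen.

Which bonds are gone? There are two: O4-O10 breaks, and O4-H4 breaks.

What becomes of the double bonds? C8-C9 drops to a single bond. In the acid, C2-O3 drops to a single bond and O10-C2 rises to a double bond, so O10 is the carbonyl oxygen on the product side and O3 bears the hydroxyl hydrogen.

What is drawn at C9 on the right? C9 is a stereocentre in the epoxide, and the drawing gives it one configuration.

Both reaction energies are differences between the separate, relaxed molecules of the two sides, product side less reactant side; geometries, harmonic frequencies and energies are all computed at B3LYP-D3(BJ)/def2-SVP in the gas phase; throughout this class two molecules become two others. The correction of this step is +1.5 kcal/mol: its reaction energy is -53.8 kcal/mol in electronic energy and -52.3 kcal/mol with zero-point energy. The correction is a change in zero-point energy, the energy that every vibration keeps even at absolute zero: the product side's less the reactant side's. Taking every class together, over 2,071 computed steps in which two molecules become two others, none larger than 23 non-hydrogen atoms, the median correction is +1.2 kcal/mol, four in five from -0.2 kcal/mol to +1.8 kcal/mol; so a step of no known class is estimated by its electronic reaction energy plus 1.2 kcal/mol, with 1.4 kcal/mol as the margin. A step run backwards has the opposite correction, though, so that estimate holds only for steps like those counted. Counting this class alone, 503 steps give a median correction of +1.4 kcal/mol, four in five between +1.0 kcal/mol and +1.7 kcal/mol; this step lies inside that range. To estimate the reaction energy with zero-point energy of a further step of this class, add 1.4 kcal/mol to its electronic reaction energy and allow 0.4 kcal/mol, that range's farthest reach from its median; the two margins come from how far the corrections scatter; the error of the level itself is in neither. On this step the coarser rule gives -52.6 kcal/mol against -52.3 kcal/mol computed: 0.3 kcal/mol apart, inside the coarser rule's margin of 1.4 kcal/mol. With the class's median instead, -53.8 kcal/mol plus 1.4 kcal/mol makes -52.4 kcal/mol, 0.1 kcal/mol away from the computed -52.3 kcal/mol, inside the class's margin of 0.4 kcal/mol; here the class's rule comes nearer.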